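`C[N-:5][N+:2]#[C:7]C(F)(F)F.CCS(=O)(=O)[C:9]#[N:8]`

The question is what this step does to its atoms and how closely its reaction energy can be estimated from the count of molecules and from its class. A methyl group sits on N5 of `C[N-:5][N+:2]#[C:7]C(F)(F)F` and a trifluoromethyl group on C7, while an ethylsulfonyl group sits on C9 of `CCS(=O)(=O)[C:9]#[N:8]`; these two molecules stand on the left, and the single molecule `CCS(=O)(=O)[c:9]1[n:5](C)[n:2][c:7](C(F)(F)F)[n:8]1` stands on the right. As drawn, from left to right, this step is a 1,3-dipolar cycloaddition of a nitrile imine to a cyano group. The nitrile imine is an open chain of three reacting atoms, N5, N2 and C7, drawn with a formal minus charge on N5, a formal plus charge on N2 and a triple bond C7-N2. The other molecule is a sulfonyl cyanide, and its reacting unit is the triple bond N8-C9. The product is a triazole, a single ring of five atoms: C9, N5, N2, C7, N8. Two bonds form and none breaks. The drawing pairs the ends one way: the nitrogen end N5 of the chain makes the new bond N5-C9 to the carbon of the cyano group, and the carbon end C7 makes the new bond C7-N8 to its nitrogen. C7-N2 and N8-C9, each drawn triple on the left, are ring bonds on the right, and each is a double bond in a Kekulé drawing of the triazole. The formal charges on N5 and N2 are gone from the right side, which carries none. The methyl and ethylsulfonyl groups now stand on neighbouring ring atoms. N8 lies between the two ring carbons, which bear the ethylsulfonyl and trifluoromethyl groups. For both reaction energies the reactant side's energy is taken off the product side's: a difference between the separate, relaxed molecules of the two sides; a single level serves throughout, B3LYP-D3(BJ)/def2-SVP in the gas phase, for geometries and harmonic frequencies too; the class is one in which two molecules become one; 298.15 K, every species an ideal gas at 1 atm. This step has an electronic reaction energy of -98.3 kcal/mol; in free energy it stands at -78.4 kcal/mol: a correction of +19.9 kcal/mol. By itself the entropy term is +16.0 kcal/mol: of two molecules' translation and rotation only one molecule's is left in the product; zero-point energy and thermal enthalpy make up the other +3.9 kcal/mol of the correction. Over 22,021 computed steps of every class in which two molecules become one (up to 28 non-hydrogen atoms), the correction has a median of +18.1 kcal/mol, and four in five lie between +16.1 kcal/mol and +19.7 kcal/mol; without a class to go by, the estimate is the electronic reaction energy plus 18.1 kcal/mol, give or take 2.0 kcal/mol. That margin comes from the classes counted, most of them cycloadditions, and does not hold for every class: many steps that join two molecules add only about 15 kcal/mol. The 63 steps counted for this class have their median correction at +19.5 kcal/mol, and four in five of the corrections lie between +18.5 kcal/mol and +20.3 kcal/mol; the step told here stands inside that range. On a further step of the class the estimate of the reaction energy in free energy is its electronic reaction energy plus 19.5 kcal/mol, give or take 1.0 kcal/mol (how far that range reaches from its median); neither margin says how accurate a reaction energy is at this level: each measures the spread of the correction. For this step the count of molecules alone leads to -80.2 kcal/mol, the calculation to -78.4 kcal/mol: a gap of 1.8 kcal/mol, inside the count's margin of 2.0 kcal/mol. The class's rule on this step: -98.3 kcal/mol plus 19.5 kcal/mol gives -78.8 kcal/mol, 0.4 kcal/mol from the computed -78.4 kcal/mol, inside the class's margin of 1.0 kcal/mol; of the two the class's rule lands nearer.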